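`C[C:3](=[O:7])[CH-:2][N+:4]#[C:5]c1ccccn1>>C[c:3]1[o:7][c:5](-c2ccccn2)[n:4][cH:2]1`

`C[C:3](=[O:7])[CH-:2][N+:4]#[C:5]C1OCCO1>>C[c:3]1[o:7][c:5](C2OCCO2)[n:4][cH:2]1`

The two reactions shown share their class: either one, taken from left to right as drawn, is a ring closure of a C-acyl nitrile ylide to an oxazole.

The single change between the two structures is the group on C5: the 2-pyridyl member carries a 2-pyridyl ring there, the 1,3-dioxolan-2-yl member a 1,3-dioxolan-2-yl ring. In the 2-pyridyl member the group is joined through the ring carbon next to the ring nitrogen, in the 1,3-dioxolan-2-yl member through the ring carbon between the two ring oxygens. On the left-hand side of each reaction stands an open chain: an acetyl group, with C3 double-bonded to O7, is joined at C3 to C2, which bears one hydrogen and a negative charge; C2 is bonded to N4, which bears a positive charge and a triple bond to C5. On the right-hand side stands an uncharged oxazole, a five-membered ring. Its ring runs O7, C5, N4, C2, C3 and back to O7. The new bond is C5-O7, which closes the ring. No bond between two atoms is lost. As drawn, C3-O7 drops to a single bond and C2-C3 rises to a double bond; C5-N4, triple on the left-hand side, is double on the right-hand side. On both sides the changed group sits on C5, an atom whose bonds change: C5 is the carbon that takes up O7.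

The structures of reactants and products were optimised once, at B3LYP-D3(BJ)/def2-SVP, and both levels use them; gas phase and electronic energy are common to the four reaction energies; one definition serves both members: right-hand side less left-hand side, taken between the reactant and the product, each at its lowest located minimum; two reaction energies within 1.0 kcal/mol of each other are too close to call; otherwise the more negative one is named as the lower.

At B3LYP/def2-SVP, -40.4 kcal/mol is computed as the reaction energy of the 2-pyridyl member, -39.6 kcal/mol as that of the 1,3-dioxolan-2-yl member; the two differ by 0.8 kcal/mol: too close to call.

At B3LYP-D3(BJ)/def2-SVP the reaction energy of the 2-pyridyl member is -40.8 kcal/mol and that of the 1,3-dioxolan-2-yl member -38.9 kcal/mol: the 2-pyridyl member is lower in reaction energy by 1.9 kcal/mol.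

The 1,3-dioxolan-2-yl member's reaction energy less the 2-pyridyl member's equals the energy of an exchange on paper, in which the 1,3-dioxolan-2-yl member's reaction runs forwards and the 2-pyridyl member's backwards.

The shifts from B3LYP/def2-SVP to B3LYP-D3(BJ)/def2-SVP are -0.4 kcal/mol (the 2-pyridyl member) and +0.7 kcal/mol (the 1,3-dioxolan-2-yl member); the difference reads +0.8 kcal/mol at B3LYP/def2-SVP and +1.9 kcal/mol at B3LYP-D3(BJ)/def2-SVP and so changes by 1.1 kcal/mol.

The count for this class covers 40 pairs built from 41 reactions: the median sizes are 0.6 kcal/mol for the shift of a reaction energy and 0.5 kcal/mol for the change of a difference; in eight pairs out of ten the change stays at 0.7 kcal/mol or less; for the 26 pairs that can be ranked at B3LYP/def2-SVP, the ranking at B3LYP-D3(BJ)/def2-SVP is the same in 25, reversed in none and too close to call in 1; this pair is one of the pairs counted for the class.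

On a further pair from this class, the difference at B3LYP/def2-SVP serves as the estimate at B3LYP-D3(BJ)/def2-SVP, to within 0.7 kcal/mol eight times out of ten; the lower member stays the lower in 25 of 26 pairs that can be ranked; one reaction energy alone shifts by 0.6 kcal/mol in the median, more than the 0.5 kcal/mol of a difference but short of double; the counts compare one setting with the other and give no verdict on either level.

This pair: a change of 1.1 kcal/mol in the difference, outside the 0.7 kcal/mol that covers eight pairs in ten; the call is too close at B3LYP/def2-SVP; at B3LYP-D3(BJ)/def2-SVP the lower reaction energy belongs to the 2-pyridyl member.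

How often such an estimate holds was counted on some computed cases of the class; for further cases it may hold less often.

With the geometries unchanged, a better level, ωB97M-V/def2-TZVP, gives reaction energies of -49.1 kcal/mol for the 2-pyridyl member and -47.0 kcal/mol for the 1,3-dioxolan-2-yl member.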